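`COC(=O)[C:4]1=[C:1](C2CC2)[C@H:6]2CC[C@@H:5]1[C:3]2=[O:2]`

I start with what is drawn. C4 carries the ester group. C1, its double-bond partner, carries the cyclopropyl group. C5 stands next to C4, and C6 stands next to C1. Each of these two ring carbons bears one hydrogen. The ketone carbon C3 is bonded to both C5 and C6, and O2 is its carbonyl oxygen. The skeleton is a six-membered carbon ring spanned by a one-carbon ketone bridge.

I write the step out: `COC(=O)[C:4]1=[C:1](C2CC2)[C@H:6]2CC[C@@H:5]1[C:3]2=[O:2]>>COC(=O)[C:4]1=[CH:5]CC[CH:6]=[C:1]1C1CC1.[C-:3]#[O+:2]`. 

The step drawn here, read from left to right, is a cheletropic loss of carbon monoxide from a cyclic ketone to a diene.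

I read off the changes. C6-C3 breaks. C5-C3 breaks. C6-C1 rises to a double bond. C4-C5 rises to a double bond. C1-C4 drops to a single bond. C3-O2 rises to a triple bond, and C3 leaves with O2 as carbon monoxide.

How high should this climb be? The forecaster reasoned that the two bonds go in one allowed motion. It reasoned that the bridged skeleton relaxes as they stretch, and that this should ease the climb. The forecaster judged that stretching two sigma bonds at once should still cost energy. The forecaster expected a carbon-oxygen triple bond and a conjugated diene to outweigh the two lost sigma bonds. It concluded that the step should release energy.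

Now I need numbers. Unless something else is named, an energy here is an electronic energy at ωB97M-V/def2-TZVP on geometries from B3LYP-D3(BJ)/def2-SVP in the gas phase, and a barrier is counted from the reactant at its lowest located minimum. I begin with the bare saddle point, where the calculation finds a 41.8 kcal/mol barrier in electronic energy above the reactant at its lowest located minimum at ωB97M-V/def2-TZVP//B3LYP-D3(BJ)/def2-SVP in the gas phase. On the height of this climb, the blind forecast of 30.0 kcal/mol for the barrier in electronic energy above the reactant at its lowest located minimum at ωB97M-V/def2-TZVP//B3LYP-D3(BJ)/def2-SVP in the gas phase came out 11.8 kcal/mol too low.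

I walk through the kinds of energy one at a time. Zero-point energy comes in next, and I get a 39.2 kcal/mol barrier in electronic energy with zero-point energy above the reactant at its lowest located minimum at ωB97M-V/def2-TZVP//B3LYP-D3(BJ)/def2-SVP in the gas phase. Enthalpy is my next stop, with a 39.7 kcal/mol barrier in enthalpy above the reactant at its lowest located minimum at ωB97M-V/def2-TZVP//B3LYP-D3(BJ)/def2-SVP in the gas phase.

Next comes the difference between the saddle point and the reactant that governs the rate of a step. Here I have a 38.2 kcal/mol barrier in free energy (harmonic, 1 atm) above the reactant at its lowest located minimum at ωB97M-V/def2-TZVP//B3LYP-D3(BJ)/def2-SVP in the gas phase. Now the low modes: I take a 38.7 kcal/mol barrier in free energy (low modes after Grimme, 1 atm) above the reactant at its lowest located minimum at ωB97M-V/def2-TZVP//B3LYP-D3(BJ)/def2-SVP in the gas phase. I switch the standard state and note a 38.2 kcal/mol barrier in free energy (harmonic, 1 M) above the reactant at its lowest located minimum at ωB97M-V/def2-TZVP//B3LYP-D3(BJ)/def2-SVP in the gas phase. The same switch with the low modes treated anew leaves a 38.7 kcal/mol barrier in free energy (low modes after Grimme, 1 M) above the reactant at its lowest located minimum at ωB97M-V/def2-TZVP//B3LYP-D3(BJ)/def2-SVP in the gas phase.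

I turn to where the step leads. The path closes with a reaction energy in electronic energy between the minima at the two ends of the path at ωB97M-V/def2-TZVP//B3LYP-D3(BJ)/def2-SVP in the gas phase that comes to 11.0 kcal/mol. I also have a reaction energy in electronic energy between the minima at the two ends of the path at B3LYP-D3(BJ)/def2-SVP in the gas phase that comes to 13.3 kcal/mol. Last comes a reaction energy in electronic energy between the separate, relaxed molecules of the two sides at ωB97M-V/def2-TZVP//B3LYP-D3(BJ)/def2-SVP in the gas phase that comes to 12.6 kcal/mol. The blind forecast of -12.0 kcal/mol for the reaction energy in electronic energy between the separate, relaxed molecules of the two sides at ωB97M-V/def2-TZVP//B3LYP-D3(BJ)/def2-SVP in the gas phase came out 24.6 kcal/mol too low.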